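The reaction `C[N+:7]([BH3-:6])=[C:9](C1CC1)C1CC1>>C[N:7]([BH2:6])[CH:9](C1CC1)C1CC1` starts from an adduct that is neutral overall. Its nitrogen N7 carries a methyl group and a formal positive charge, and it is joined to boron B6 by a single bond and to carbon C9 by a double bond. B6 carries three hydrogens, one of them H6, and a formal negative charge, with no carbon group on boron. C9 holds two cyclopropyl groups, identical as drawn, and bears no hydrogen. In the drawing, the path from H6 to C9 runs through B6 and N7. A single molecule reacts and a single molecule results. In this step H6 passes from boron to carbon: B6-H6 breaks, H6-C9 forms, and C9-N7 drops to a single bond. In the product, C9 bears the former H6 as a new substituent, B6 keeps two hydrogens, and neither N7 nor B6 carries a formal charge. This reaction's class has a card (a summary in numbers, counted over reactions of one class), which rests on 57 reactions of our own computing; each is, as drawn, a hydride shift from boron to carbon in the Lewis adduct of a borane and an imine; all of them start from the adduct of borane, dimethylborane, or another borane with a hydrogen on boron, and the N-methylimine of cyclobutanone, an imine of formaldehyde, an imine of acetone, or an N-methyl ketimine with two identical carbon groups on the imine carbon, and have their barrier counted from that adduct, not from the free reactants. At ωB97M-V/def2-TZVP//B3LYP-D3(BJ)/def2-SVP in the gas phase, all energies are electronic; a barrier counts from the minimum at the reactant end of the path. Eight of ten barriers of the card lie between 20.9 kcal/mol and 28.8 kcal/mol; the median is 25.1 kcal/mol. On its own members, one left out at a time, the card's estimate errs by 2.6 kcal/mol on the mean and stays within two kcal/mol for 49% of them. For this reaction the estimate, the median of the other members, is 25.1 kcal/mol. 21.9 kcal/mol is the barrier from this reaction's own calculation. Among the card's barriers this one lies inside the span that holds eight of ten. At 3.2 kcal/mol too high, the estimate's miss is larger than the card's mean error of 2.6 kcal/mol. At the saddle point, H6-C9 spans 1.88 Å to 1.99 Å over the card's middle eight tenths, is estimated at 1.93 Å and calculated at 1.85 Å; B6-H6 spans 1.25 Å to 1.27 Å over the card's middle eight tenths, is estimated at 1.26 Å and calculated at 1.27 Å.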